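Here is my step: `[C@@H:1]1([C:2](C)([O:4][C:3](C)=[O:9])C)CC[C@]([C@@H]2CCC([C@@H]3CC=C(C)[C@@H]3[C@@H]2OC(=O)C)=C)(O1)C>>O=C(C)O[C@@H]1[C@H]([C@]2(CC[C:1](=[C:2](C)C)O2)C)CCC([C@@H]2CC=C(C)[C@H]12)=C.[O:4]=[C:3](C)[OH:9]`

As drawn, the step is a loss of acetic acid from an acetate.

The forecaster thought of a single internal transfer with no outside base. It pictured O9 reaching over to take H1 from C1 while C2-O4 stretched. It reasoned that C2 would support substantial cationic character with its two methyl groups and the ring carbon. It expected C2-O4 to be far advanced in breaking at the transition state. It pictured an ion-pair-like acetate and tertiary cation there. It expected less progress in the proton transfer. It reasoned that the carboxylate-like oxygen would pull on H1. It expected H1 to sit about equally between C1 and O9.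

The forecaster reasoned from simple tertiary acetates for the barrier. It thought the ring oxygen on C1 would act in two opposing ways. Its inductive withdrawal should disfavour positive charge on C2 and raise the barrier a little. Its lone pair should help with the loss of C1-H1. The fully substituted enol ether should offer some stabilisation. The ring oxygen should also acidify H1 slightly. The forecaster concluded that these effects would nearly cancel with a small net penalty.

Now I read the drawing myself. The reactant holds a five-membered ring with one oxygen. C1 bears H1 and the ring oxygen. C2 bears two methyl groups and O4. C3 bears a methyl group and the doubly bonded O9. O9-H1 forms. C2-O4 breaks. C1-H1 breaks. C3-O9 turns into a single bond. O4-C3 rises to a double bond. C1-C2 becomes double.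

Energies next.

OrbMol v2 (a neural network potential) produced both geometries and energies. The potential imitates ωB97M-V/def2-TZVPD. Each electronic energy holds a correction from a small network trained on similar steps at the potential's target DFT level.

Numbers mean gas-phase electronic energy, measured from the path's first minimum.

The computation returns a barrier that comes to 47.7 kcal/mol. The blind forecast of 41.0 kcal/mol for the barrier ended up 6.7 kcal/mol too low. Next comes an energy change of 5.8 kcal/mol between the path's two minima, with the products together as one complex. One initial conformer lies behind the barrier.

I move on to the atoms. I begin with the bond that gives up the hydrogen. The reactant has C1-H1 of length 1.09 Å in the path's first minimum. The saddle point has C1-H1 at 1.23 Å in the transition structure.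

I want the bond orders now. The Wiberg bond orders are those of GFN2-xTB. The saddle point carries a bond order of 0.56 for C1-H1. Around the acetate carbon C3 I read a bond order of 1.41 for C3-O9 and a bond order of 1.52 for O4-C3. Between the two carbons of the new double bond stands a bond order of 1.28 for C1-C2. The two remaining bonds show a bond order of 0.17 for C2-O4 and a bond order of 0.24 for O9-H1.

Now the breaking carbon-oxygen bond. The reactant has a C2-O4 length of 1.46 Å at the start of the path. The saddle point has C2-O4 at 2.24 Å. The forecast of 2.30 Å for C2-O4 lay 0.06 Å too long.

One bond remains, the one that forms to the hydrogen. The acetic acid shows O9-H1 at 0.98 Å at the path's product end. The saddle point shows an O9-H1 distance of 1.48 Å. The guess of 1.30 Å for O9-H1 was 0.18 Å too short. Electronic energies contain no zero-point energy, and a hydrogen moves in this step.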